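A: Two bonds change in `C(N(c1ccccc1)C(=O)c1c(n(c2cccc(OC)c2[c:4]1[O-:7])C)=O)C.C[CH2:9][Br:3]>>n1(c(=O)c(C(N(CC)c2ccccc2)=O)[c:4]([O:7][CH2:9]C)c2c1cccc2OC)C.[Br-:3]`: O7-C9 forms and C9-Br3 breaks. In the substrate O7 is bonded to C4 and bears the formal negative charge. C9 is the methylene carbon of the bromoethane and bears Br3. In the products O7 carries the ethyl group and Br3 stands alone as bromide.

B: The step is a halide displacement at carbon by an aryloxide.

B: One saddle point can carry several barrier numbers. How high is this one, and in what kind of energy do we quote it?

A: Fix the terms of the count: the measure is gas-phase electronic energy, from the separate molecules, unless said otherwise. Behind both energies and geometries stands the neural network potential OrbMol v2. The step then has a 4.9 kcal/mol barrier above the separated molecules, in electronic energy. One starting conformer underlies the barrier.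

B: That is bare electronic energy. What happens to the number in free energy, and how are the soft vibrations handled there?

A: Low modes after Grimme means that each vibration's entropy lies between that of a harmonic oscillator and that of a free rotor, the softer vibration nearer the rotor, while zero-point energy and enthalpy stay harmonic. In free energy (298 K and 1 atm, Grimme's treatment of low modes), the barrier counted from the isolated molecules lies 13.1 kcal/mol higher than in electronic energy. The step now stands at an 18.0 kcal/mol barrier above the separate molecules, in free energy.

B: Now the count itself. From where else can a barrier between two partners be counted?

A: The substrate and the bromoethane can also be taken as two partners bound to each other. The step then has an 18.5 kcal/mol barrier above the partners' complex, in electronic energy.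

B: How far apart do the two counts lie?

A: The electronic barrier is 13.6 kcal/mol higher from the two partners' complex than from the separate molecules.

B: And the free energy on that second count?

A: There this step has an 18.6 kcal/mol barrier above the two partners' complex, in free energy. The potential imitates ωB97M-V/def2-TZVPD.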